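`[CH:7]#[N+:8][S-:5].C[C:4](C)=[N:2]C(F)(F)F`

Bonds C7-C4 and S5-N2 are the two to make in `[CH:7]#[N+:8][S-:5].C[C:4](C)=[N:2]C(F)(F)F>>C[C:4]1(C)[CH:7]=[N:8][S:5][N:2]1C(F)(F)F`. The step drawn here, read from left to right, is a 1,3-dipolar cycloaddition of a nitrile sulfide to an imine. This way round is one of two ways in which these two partners could add; calculation alone does not settle which way such partners take in an experiment.

The nitrile sulfide is a chain of three heavy atoms. C7 carries one hydrogen and a triple bond to N8, N8 bears a formal positive charge, and S5, bonded to N8, stands at the end of the chain with a formal negative charge. The imine has a double bond from C4 to N2. C4 carries two methyl groups, and N2 carries a trifluoromethyl group. The new bond C7-C4 joins the carbon end of the chain to the imine carbon, and the new bond S5-N2 joins the sulfur end to the imine nitrogen. C4-N2 drops to a single bond. C7-N8, a triple bond in the nitrile sulfide, is a double bond in the product. No pair of bonded atoms comes apart in the drawing. The product is a five-membered ring of two carbons, two nitrogens and one sulfur, and it carries no formal charges. In it, C4 has four single bonds: to its two methyl groups, to C7 and to N2. N2 has three single bonds: to C4, to S5 and to the carbon of the trifluoromethyl group.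

The two levels differ in how the energy is computed, not in the structures: the geometries are those of B3LYP-D3(BJ)/def2-SVP; the energies are electronic, in the gas phase; reaction energies are differences between the separate, relaxed molecules of the two sides. This step's reaction energy is -30.0 kcal/mol at M06-2X/def2-TZVP and -34.3 kcal/mol at ωB97M-V/def2-TZVP; the shift is -4.3 kcal/mol. Within the class, over 69 counted steps, shifts run from -5.3 kcal/mol to -3.7 kcal/mol in eight cases of ten, with a median of -4.5 kcal/mol; this step is not among those counted; it lies inside that span. With a further step of this class in hand, take 4.5 kcal/mol off the value at M06-2X/def2-TZVP, and the result estimates that step's reaction energy at ωB97M-V/def2-TZVP, allowing 0.8 kcal/mol, as far as that span reaches from the median; the margin tells how well the one level can stand in for the other in this class, not how accurate either is. This step by the rule: -30.0 kcal/mol less 4.5 kcal/mol comes to -34.5 kcal/mol; the calculation at ωB97M-V/def2-TZVP has -34.3 kcal/mol; the two values lie 0.2 kcal/mol apart, inside the margin.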